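What has to happen for `Fc1c(F)c(F)c([CH2:3][C:4]Cl)c(F)c1F>>Fc1c(F)c(F)c(/[CH:3]=[CH:4]/Cl)c(F)c1F` to go from left to right, and how high is the climb?

Begin with the bonds: H3-C4 forms and H3-C3 breaks. Reading the two sides, you can see H3 pass from C3 to the neighbouring carbon, C4. The step drawn here, read from left to right, is a 1,2-shift of hydrogen in a singlet carbene.

Now look at what sits on the reacting atoms. On the left, C3 carries the ring with its five fluorine atoms and two hydrogens, one of them H3, while C4 carries a chlorine atom and no hydrogen. On the right, each of the two carbons carries one hydrogen, and C3-C4 rises to a double bond.

We will need two measures along the way: bond orders are Wiberg bond orders in the IAO basis and charges are IAO charges, at B3LYP-D3(BJ)/def2-SVP. With those in hand, let us set out the questions. Where does H3 stand on its passage between the two carbons? How far has each bond changed by then? What happens to the charge on the three atoms involved? How much energy does the passage cost, and where does the step end?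

Take the geometry to begin with. The optimised saddle point shows lengths of 1.34 Å for H3-C4 and 1.30 Å for H3-C3 at the transition state. Set beside these are H3-C3 at 1.11 Å at the reactant end of the path and H3-C4 at 1.09 Å at the product end of the path.

Next comes the bonding. The calculation finds H3-C4 with a bond order of 0.43 at the transition state, H3-C3 with a bond order of 0.47 and C3-C4 with a bond order of 1.43. In terms of progress, H3-C4 has made 44% of its change in bond order, and H3-C3 has made 46% of its change in bond order. The transition state is central, and the path has a single stage.

What about the charges? Side by side, the path has a charge of -0.27 e on C3 at the reactant end of the path and a charge of -0.13 e on C3 at the transition state. For the receiving carbon the pair is a charge of -0.14 e on C4 at the reactant end of the path and a charge of -0.26 e on C4 at the transition state. For the travelling hydrogen the pair is a charge of 0.20 e on H3 at the reactant end of the path and a charge of 0.25 e on H3 at the transition state.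

That leaves the energy, and one convention applies throughout: barriers are counted from the reactant at its lowest located minimum; unless something else is named they are given in electronic energy, in the gas phase, at PBE0-D3(BJ)/def2-TZVP//B3LYP-D3(BJ)/def2-SVP. How high is the climb, then? In the calculation, the barrier in electronic energy above the reactant at its lowest located minimum in the gas phase, always with the saddle point and the minima on both sides as optimised at B3LYP-D3(BJ)/def2-SVP, comes to 15.0 kcal/mol at B3LYP-D3(BJ)/def2-SVP, 14.0 kcal/mol at B3LYP/6-31G(d), 13.7 kcal/mol at M06-2X/6-31G(d), 13.5 kcal/mol at M06-2X/def2-TZVP and 13.1 kcal/mol at PBE0-D3(BJ)/def2-TZVP.

What happens with a continuum around the molecule? The calculation says that going from the gas phase to the SMD (solvation model based on density) continuum model of acetonitrile at B3LYP-D3(BJ)/def2-SVP, in electronic energy, lowers the barrier, counted from the reactant at its lowest located minimum, by 3.2 kcal/mol.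

And where does the step end? The calculation gives a reaction energy of -61.8 kcal/mol in electronic energy between the separate, relaxed molecules of the two sides at PBE0-D3(BJ)/def2-TZVP//B3LYP-D3(BJ)/def2-SVP in the gas phase.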